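Which way round does `C#Cc1ccoc1` add to `Fc1ccccc1C#[N+][S-]`?

Good question, and the drawings carry you some way, so start with them. Look at `Fc1ccccc1[C:1]#[N+:6][S-:7]`. C1 carries the benzene ring, which has fluorine on the ring atom next to the point of attachment. C1 is triple-bonded to N6, and N6 is bonded to S7. The formal plus sits on N6 and the formal minus on S7, and S7 carries no other group. The two reacting ends of this molecule are therefore C1 and S7.

Now look at `c1cc([C:4]#[CH:9])co1`. Its triple bond runs between C4, which carries the furan ring, and C9, which carries a hydrogen atom. The furan ring is attached through a ring carbon that does not touch its oxygen. One end of this partner is substituted, and the other end is not.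

Two bonds form on each path, and the whole question is which end meets which. In `Fc1ccccc1[C:1]#[N+:6][S-:7].c1cc([C:4]#[CH:9])co1>>Fc1ccccc1-[c:1]1[n:6][s:7][cH:9][c:4]1-c1ccoc1`, C1-C4 forms and S7-C9 forms. In `Fc1ccccc1[C:1]#[N+:6][S-:7].c1cc([C:4]#[CH:9])co1>>Fc1ccccc1-[c:1]1[n:6][s:7][c:4](-c2ccoc2)[cH:9]1`, C1-C9 forms and S7-C4 forms. The names of the two paths say where the furan-bearing carbon C4 ends up: on carbon C1 in the substituted carbon at carbon path, on S7 in the substituted carbon at sulfur path. The drawn products, `Fc1ccccc1-c1nscc1-c1ccoc1` and `Fc1ccccc1-c1cc(-c2ccoc2)sn1`, each hold a five-membered ring with nitrogen and sulfur side by side, and neither keeps a triple bond.

That leaves three things open. How long is each new bond at its transition state? How high is each barrier? And what differs between the atoms at the two transition states?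

One convention for the rest of this answer: by bond order is meant the Wiberg bond order in the IAO basis, by charge the IAO charge, at B3LYP-D3(BJ)/def2-SVP.

Begin with the pair of new bonds when C4 heads for C1: the optimised structure has 2.39 Å for C1-C4 and 2.52 Å for S7-C9 at the transition state of the substituted carbon at carbon path. Swap the ends of the partner, and the saddle point shows 2.25 Å for C1-C9 and 2.85 Å for S7-C4 at the transition state of the substituted carbon at sulfur path. Where do these structures sit on the way from the starting molecules to the ring? The transition state is early in both paths.

Now we need energies, and with them a second convention. Unless something else is named, an energy here is an electronic energy at ωB97M-V/def2-TZVP on geometries from B3LYP-D3(BJ)/def2-SVP in the gas phase, and a barrier is counted from the separated molecules. How do the two saddle points stand against each other? From the substituted carbon at sulfur path to the substituted carbon at carbon path the barrier in electronic energy above the separated molecules at ωB97M-V/def2-TZVP//B3LYP-D3(BJ)/def2-SVP in the gas phase goes down by 1.7 kcal/mol, from 11.8 kcal/mol to 10.1 kcal/mol. The substituted carbon at carbon path is favoured over the substituted carbon at sulfur path, of the paths computed.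

You can set a second pair of numbers beside these. The geometry level gives a barrier on the substituted carbon at sulfur path of 7.7 kcal/mol in electronic energy above the separated molecules at B3LYP-D3(BJ)/def2-SVP in the gas phase. Next to it stands a barrier on the substituted carbon at carbon path of 6.7 kcal/mol in electronic energy above the separated molecules at B3LYP-D3(BJ)/def2-SVP in the gas phase. For the two products, the reaction energy in electronic energy between the separate, relaxed molecules of the two sides at ωB97M-V/def2-TZVP//B3LYP-D3(BJ)/def2-SVP in the gas phase on the substituted carbon at sulfur path, -87.3 kcal/mol, is lower than that on the substituted carbon at carbon path, -86.2 kcal/mol.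

Back to the saddle points, atom by atom, beginning with the carbon that carries the benzene ring. The charge on C1 at the transition state of the substituted carbon at sulfur path, 0.12 e, and that at the transition state of the substituted carbon at carbon path, 0.12 e, are about the same. The two carbons of the partner carry -0.08 e on C4 at the transition state of the substituted carbon at carbon path and -0.20 e on C9. On the other route the same two atoms carry -0.01 e on C4 at the transition state of the substituted carbon at sulfur path and -0.25 e on C9. What about the sulfur atom? The charge on S7 at the transition state of the substituted carbon at carbon path, 0.08 e, is more positive than that at the transition state of the substituted carbon at sulfur path, 0.03 e. Does the charge on S7 go along with the barrier here?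

In this pair the lower barrier in electronic energy above the separated molecules at ωB97M-V/def2-TZVP//B3LYP-D3(BJ)/def2-SVP in the gas phase goes with the more positive charge on S7 at the transition state.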